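Groups at the reacting atoms first, straight off the drawing: `c1ccc([N+:8](=[CH2:4])[O-:3])cc1.O=C1OC[CH:2]=[CH:6]1>>O=C1OC[C@@H:2]2[CH2:4][N:8](c3ccccc3)[O:3][C@H:6]12`. As drawn, from left to right, this step is a 1,3-dipolar cycloaddition of a nitrone to an alkene.

The nitrone is `[CH2:4]=[N+:8]([O-:3])c1ccccc1`, a chain of three atoms: C4, N8, O3. C4 is a methylene end, with two hydrogens and a double bond to N8. N8 carries the phenyl group and a formal positive charge. O3 carries the formal negative charge and has N8 as its one neighbour.

The alkene is `O=C1[CH:6]=[CH:2]CO1`, a five-membered ring made of the carbonyl carbon, the ring oxygen, a ring methylene, C2 and C6. Its double bond is C2-C6, and each of these two carbons has one hydrogen. C6 stands directly on the carbonyl carbon of the ring's ester group. C2 stands on the ring methylene, which in turn is bonded to the ring oxygen.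

The product is the bicycle `O=C1OC[C@@H:2]2[CH2:4][N:8](c3ccccc3)[O:3][C@H:6]12`. Two bonds are new on this side: C4-C2 forms and O3-C6 forms. C4-N8 drops to a single bond, and C2-C6 drops to a single bond. N8 and O3 have no formal charge here. The new five-membered ring runs C2, C4, N8, O3, C6, and it shares the C2-C6 bond with the ring of the ester group. Oxygen O3 ends up on C6, next to the carbonyl carbon, while the methylene carbon C4 ends up on C2, next to the ring methylene. C2 and C6 are both drawn with a defined configuration.

The comparison is of electronic energies in the gas phase; reaction energies are differences between the separate, relaxed molecules of the two sides; one set of geometries, optimised at B3LYP-D3(BJ)/def2-SVP, serves both levels. This step's reaction energy reads -31.8 kcal/mol at B3LYP-D3(BJ)/def2-SVP and -33.6 kcal/mol at ωB97M-V/def2-TZVP: a shift of -1.8 kcal/mol. In this class, with 482 steps counted, shifts run from -6.0 kcal/mol to -2.4 kcal/mol in eight cases of ten, with a median of -3.8 kcal/mol; this step, one of those counted, lies over that span. For a further step in this class, its reaction energy at B3LYP-D3(BJ)/def2-SVP less 3.8 kcal/mol stands for the one at ωB97M-V/def2-TZVP, with a margin of 2.2 kcal/mol (how far that span reaches from its median); what the margin covers is the shift's spread among the counted steps, not the error of either level. On this step: -31.8 kcal/mol less 3.8 kcal/mol gives -35.6 kcal/mol; at ωB97M-V/def2-TZVP the calculation gives -33.6 kcal/mol, a gap of 2.0 kcal/mol, inside the margin; a step beyond the span's end nearer the median can still lie inside the margin, which is the span's longer side.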